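Notes to self. The bonds to settle in `[N-:1]=[N+:5]=[O:9].CC(=O)N(C)C[C:6]#[CH:2]>>CC(=O)N(C)C[c:6]1[o:9][n:5][n:1][cH:2]1`: O9-C6 and N1-C2 are new on the product side.

As drawn, from left to right, this step is a 1,3-dipolar cycloaddition of nitrous oxide to an alkyne.

No atom leaves its partner here, and no bond breaks outright. O9-N5 drops to a single bond, and C6-C2, the triple bond of the alkyne, is a double bond in the ring.

Two molecules stand on the left. Nitrous oxide, `[N-:1]=[N+:5]=[O:9]`, is a chain of three atoms: N1 at one end with the formal negative charge, N5 in the middle with the formal positive charge, and O9 at the other end with no formal charge. N1 and O9 carry no substituent. The alkyne, `[CH:2]#[C:6]CN(C)C(C)=O`, is terminal: C2 bears one hydrogen, and C6 bears a methylene group. That methylene is attached to an amide nitrogen, which also carries a methyl group and an acetyl group.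

One molecule stands on the right, `CC(=O)N(C)C[c:6]1[cH:2][n:1][n:5][o:9]1`, with a five-membered ring running O9, N5, N1, C2, C6 and back to O9. It is drawn with no formal charges. Its C2 bears the hydrogen, and its C6 bears the methylene group with the amide.

All energies are electronic energies in the gas phase; reaction energies are differences between the separate, relaxed molecules of the two sides; the geometries come from B3LYP-D3(BJ)/def2-SVP and stay the same at both levels.

The reaction energy of this step is -43.7 kcal/mol at B3LYP/def2-SVP, -47.7 kcal/mol at B3LYP-D3(BJ)/def2-SVP, a shift of -4.0 kcal/mol.

For this class (119 counted steps), the shift has its median at -4.3 kcal/mol; -6.0 kcal/mol to -3.9 kcal/mol holds eight of ten; this step is among those counted and lies inside that span.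

With a further step of this class in hand, take 4.3 kcal/mol off the value at B3LYP/def2-SVP, and the result estimates that step's reaction energy at B3LYP-D3(BJ)/def2-SVP; 1.7 kcal/mol is the margin, as far as that span reaches from the median; the margin tells how well the one level can stand in for the other in this class, not how accurate either is.

For this step the rule yields -43.7 kcal/mol less 4.3 kcal/mol, that is -48.0 kcal/mol; the value computed at B3LYP-D3(BJ)/def2-SVP is -47.7 kcal/mol; the two values lie 0.3 kcal/mol apart, inside the margin; if the 4.3 kcal/mol is left out, the gap comes to 4.0 kcal/mol.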